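`CC(C)OC(=O)[CH:5]=[CH2:7].C[C:10](=[O:2])[O:4][OH:6]`

Look with me at the bonds that this step has to make and break. On the alkene of `CC(C)OC(=O)[CH:5]=[CH2:7]`, C7-O6 forms and C5-O6 forms, so a three-membered ring closes in the product `CC(C)OC(=O)[C@@H:5]1[CH2:7][O:6]1`. In the peracid `C[C:10](=[O:2])[O:4][OH:6]`, O6-O4 breaks and O6-H6 breaks, while H6-O2 forms. C7-C5 and C10-O2 drop to single bonds, and C10-O4 rises to a double bond. The oxygen O6 goes to the alkene and the hydrogen H6 goes to the carbonyl oxygen O2, which leaves `C[C:10]([OH:2])=[O:4]`. In the transition state the ester carbonyl group is s-cis to the reacting C7-C5 double bond.

How high is the barrier? That question hides two others: which kind of energy do you mean, and from where do you count? A convention comes before any number: energies are given in electronic energy at ωB97M-V/def2-TZVP//B3LYP-D3(BJ)/def2-SVP in the gas phase, unless something else is named, and a barrier is counted from the separated molecules. Under that convention the saddle point shows a barrier in electronic energy above the separated molecules at ωB97M-V/def2-TZVP//B3LYP-D3(BJ)/def2-SVP in the gas phase that comes to 28.0 kcal/mol.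

Now walk with me through the kinds of energy. What does zero-point energy do? The calculation finds that going from electronic energy to electronic energy with zero-point energy at B3LYP-D3(BJ)/def2-SVP in the gas phase moves the barrier, counted from the separated molecules, by 0.2 kcal/mol, which counts as about the same. And enthalpy? Here going from electronic energy to enthalpy at B3LYP-D3(BJ)/def2-SVP in the gas phase moves the barrier, counted from the separated molecules, by 0.3 kcal/mol, which counts as about the same. Next comes the free energy. The free energy of activation is the free energy of the transition state minus that of the chosen starting point, and it is the quantity that enters the rate constant. For this step you get a barrier in free energy (harmonic, 1 atm) above the separated molecules at ωB97M-V/def2-TZVP//B3LYP-D3(BJ)/def2-SVP in the gas phase that comes to 38.9 kcal/mol. How are the low vibrational modes treated? With the other treatment the computed value is a barrier in free energy (low modes after Grimme, 1 atm) above the separated molecules at ωB97M-V/def2-TZVP//B3LYP-D3(BJ)/def2-SVP in the gas phase that comes to 40.4 kcal/mol. Which standard state do you take? A change of the standard state leaves you with a barrier in free energy (low modes after Grimme, 1 M) above the separated molecules at ωB97M-V/def2-TZVP//B3LYP-D3(BJ)/def2-SVP in the gas phase that comes to 38.5 kcal/mol.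

All of these were counted from two molecules apart. What if you count from the complex that the two partners form? The same saddle point then has a barrier in electronic energy above the complex of the two partners at ωB97M-V/def2-TZVP//B3LYP-D3(BJ)/def2-SVP in the gas phase that comes to 32.8 kcal/mol. In free energy from that zero, the optimised structures yield a barrier in free energy (harmonic, 1 atm) above the complex of the two partners at ωB97M-V/def2-TZVP//B3LYP-D3(BJ)/def2-SVP in the gas phase that comes to 31.7 kcal/mol. How wide is the gap between the two zeros at the level of the geometry? There, counted from the complex of the two partners the barrier in electronic energy at B3LYP-D3(BJ)/def2-SVP in the gas phase is 8.0 kcal/mol higher than counted from the separated molecules. Keep basis-set superposition in mind: with a double-zeta basis, partners that sit close use each other's basis functions, so the complex and the saddle point both come out a few kcal/mol too low relative to the separated molecules.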